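`C=CC[N:7]=[N+:3]=[N-:8].FC[C:9]#[CH:1]`

Ring first: five atoms, N7, N3, N8, C1 and C9, are where the bonds change in `C=CC[N:7]=[N+:3]=[N-:8].FC[C:9]#[CH:1]>>C=CC[n:7]1[n:3][n:8][cH:1][c:9]1CF`. Three of the five belong to the azide `C=CC[N:7]=[N+:3]=[N-:8]`. N7 is the nitrogen that carries the carbon chain with the terminal alkene, N3 is the middle nitrogen with the formal positive charge, and N8 is the end nitrogen with the formal negative charge. The other two belong to the alkyne `[CH:1]#[C:9]CF`, where C9 carries the fluoromethyl group and C1 carries the lone hydrogen of the triple bond.

The step drawn here, read from left to right, is a 1,3-dipolar cycloaddition of an azide to an alkyne.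

Reading the drawing: N7-C9 forms and N8-C1 forms, and no bond is drawn as breaking. Both new bonds join a nitrogen to a carbon. N7 pairs with C9, the carbon bearing the fluoromethyl group, and N8 pairs with C1, the carbon bearing the hydrogen. Those two new bonds close the ring, so the product `C=CC[n:7]1[n:3][n:8][cH:1][c:9]1CF` has a five-membered ring of N7, N3, N8, C1 and C9. In that product N3 is bonded to N7 and N8 and to nothing else, C1 keeps its hydrogen, and C9 keeps the fluoromethyl group and sits beside N7, which keeps its chain. C9-C1 starts as the triple bond of the alkyne and ends as a ring bond. The alkene at the end of the chain is drawn the same on both sides.

Conventions for later me: unless something else is named, an energy here is an electronic energy at B3LYP-D3(BJ)/def2-SVP in the gas phase and a barrier is counted from the complex of the two partners. Also, by bond order is meant the Wiberg bond order in the IAO basis.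

Where do N7 and C9, and N8 and C1, stand on the climb? The point at 25% of the stretch of the path in which the bonds change has an electronic energy at B3LYP-D3(BJ)/def2-SVP in the gas phase of 16.8 kcal/mol above the complex of the two partners, with 2.26 Å for N7-C9 (bond order 0.21), 2.19 Å for N8-C1 (0.26).

Where does the transition state lie? The transition state lies at 31% of the stretch of the path in which the bonds change.

How high does the saddle point stand? The calculation has a barrier of 17.2 kcal/mol in electronic energy above the complex of the two partners at B3LYP-D3(BJ)/def2-SVP in the gas phase. Right beside it goes a barrier of 21.6 kcal/mol in electronic energy above the complex of the two partners at ωB97M-V/def2-TZVP//B3LYP-D3(BJ)/def2-SVP in the gas phase.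

How far have the forming bonds come at that saddle point? Early or late is judged here by the bond orders: on average the two forming bonds have come 22% of their way at the transition state (early under 40%, late over 60%), which makes it early; the place on the way, in per cent of the stretch, is a second measure. The path has a single stage.

And on the other side of the saddle point, what do N7-C9 and N8-C1 look like? The point at 50% of the stretch of the path in which the bonds change has an electronic energy at B3LYP-D3(BJ)/def2-SVP in the gas phase of 10.3 kcal/mol above the complex of the two partners, with 2.02 Å for N7-C9 (bond order 0.51), 1.87 Å for N8-C1 (0.65).

The point at 50% of that stretch is not the path's end: its energy stands 80.2 kcal/mol above the minimum at the product end of the path. For the whole step the calculation has a reaction energy of -69.9 kcal/mol in electronic energy between the minima at the two ends of the path at B3LYP-D3(BJ)/def2-SVP in the gas phase.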